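The forecaster could see the two drawn structures, the list of bonds that change, and the method to be used. It could see no energy, no distance and no picture of the saddle point.

The reactant is `C[C:6]([CH2:7][CH:3]=O)=[C:8]=N` and the product is `[H]/N=[C:8](\[CH:3]=O)[C:6](C)=[CH2:7]`. Read side by side, the drawings show a formyl group changing its place of attachment. In the reactant the aldehyde carbon C3 is bonded to the methylene carbon C7, which is bonded to C6. C6 also bears a methyl group and is doubly bonded to C8, and C8 is doubly bonded to nitrogen. In the product C3 is bonded to C8. So C3-C7 breaks and C8-C3 forms. C8-C6 drops to a single bond, and C6-C7 rises to a double bond. The four reacting atoms C3, C7, C6 and C8 make up a four-membered ring at the transition state.

From these drawings the forecaster pictured C3 bridging C7 and C8 at roughly equal distances. It reasoned that a formyl group should migrate with less trouble than an alkyl group, because its carbonyl group could take up electron density from the breaking bond. It thought that C8 would be electrophilic and should pull the carbonyl carbon toward itself. Against that, the forecaster argued that a whole carbon-carbon single bond would have to be given up and, mistakenly, that the formyl group would be twisted out of conjugation (in the reactant it sits on the saturated C7 and has no conjugation to lose), so the barrier should stay a serious one. The forecaster judged that both bonds would be partial to a similar degree, so it expected a central transition state. It expected the breaking bond to be the slightly longer of the two.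

Now to the calculated geometry. The saddle point shows 1.94 Å for C3-C7 and 1.90 Å for C8-C3 at the transition state. For how much bonding is left in each contact, a definition is needed: the bond orders are of Wiberg's kind, in the IAO basis and the charges are IAO charges, at B3LYP-D3(BJ)/def2-SVP on the data set's geometries. The calculation gives a bond order of 0.49 for C3-C7 at the transition state and a bond order of 0.46 for C8-C3. On the share of change in each: C3-C7 has made 50% of its change in bond order, and C8-C3 has made 47% of its change in bond order. The two bonds of the carbon backbone show a bond order of 1.20 for C8-C6 and a bond order of 1.22 for C6-C7. The charges at the ring atoms are a charge of 0.20 e on C3, a charge of 0.11 e on C8 and a charge of -0.34 e on C7.

The next question is how high the saddle point stands. A word on conventions: energies are given in electronic energy at B3LYP-D3/TZVP in the gas phase, unless something else is named, and a barrier is counted from the reactant as the data set optimised it on its own. The energies are the RGD1 data set's own, at B3LYP-D3/TZVP; the set assigned the saddle point to this reaction with a trained classifier and reports no path followed from it at a DFT level; bond orders and charges are ours, at B3LYP-D3(BJ)/def2-SVP on the data set's geometries. The data set lists this step in the opposite direction: the side told here as the reactant is the one that it lists as the product, and the barrier told here is counted from the data set's own energies of the saddle point and of that side. The calculation gives a 56.8 kcal/mol barrier in electronic energy at B3LYP-D3/TZVP in the gas phase (above the reactant as the data set optimised it on its own). Between the two sides it gives a reaction energy of -6.6 kcal/mol in electronic energy at B3LYP-D3/TZVP in the gas phase (between the molecules of the two sides, each as the data set optimised it on its own). For the way back it gives a reverse barrier in electronic energy at B3LYP-D3/TZVP in the gas phase (above the product as the data set optimised it on its own) that comes to 63.3 kcal/mol.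

That leaves the verdicts, item by item. On the look of the saddle point: the blind forecast that the transition state would be central holds: the transition state is central. On the breaking bond: the blind forecast of 2.15 Å for C3-C7 at the transition state is 0.21 Å longer than the calculated value. On the forming bond: the forecast of 2.10 Å for C8-C3 is 0.20 Å longer than the calculated value. On the barrier: the blind forecast of 38.0 kcal/mol for the barrier in electronic energy at B3LYP-D3/TZVP in the gas phase (above the reactant as the data set optimised it on its own) lies 18.8 kcal/mol under the calculated value.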